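`CC(=O)OC[N+:5]([BH-:9](C)C)=[CH2:3]>>CC(=O)OC[N:5]([B:9](C)C)[CH3:3]`

`C[BH-:9](C)[N+:5](c1cccc(Cl)c1)=[CH2:3]>>C[B:9](C)[N:5](c1cccc(Cl)c1)[CH3:3]`

As drawn, from left to right, either reaction is a hydride shift from boron to carbon in the Lewis adduct of a borane and an imine.

The single change between the two structures is the group on N5: the acetoxymethyl member has an acetoxymethyl group there, and the 3-chlorophenyl member has a 3-chlorophenyl group. In the acetoxymethyl member, a methylene carbon is bonded to N5, and that carbon bears the oxygen of an acetate ester. In the 3-chlorophenyl member, a benzene ring is bonded directly to N5 through one ring carbon, with chlorine at the meta position of that ring. The rest of the drawing is shared. In each reactant, N5 has a formal positive charge and is double-bonded to the methylene carbon C3. N5 is also bonded to B9, which has a formal negative charge, two methyl groups and the hydrogen H9. In both reactions, H9-C3 is the new bond and B9-H9 breaks, in the same step. C3-N5 drops to a single bond. The varied group stands on N5 itself, one bond from C3 and one bond from B9. Each product is neutral: N5 bears the varied group, a new methyl group made up of C3 and the former H9, and a dimethylboryl group attached through B9, which now has three bonds.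

A gap is called only where it is larger than 1.0 kcal/mol; each structure is optimised at B3LYP-D3(BJ)/def2-SVP, and the harmonic frequencies are computed on it at the same level; the zero of both barriers is the reactant at its lowest located minimum; the level B3LYP-D3(BJ)/def2-SVP and the gas phase hold for every barrier here; a zero-point-corrected energy holds the electronic energy and the zero-point energy of the harmonic vibrations.

In electronic energy the barrier is 25.4 kcal/mol for the acetoxymethyl member and 24.6 kcal/mol for the 3-chlorophenyl member: 0.8 kcal/mol apart, and so too close to call.

For the acetoxymethyl member the barrier in the zero-point-corrected energy is 24.4 kcal/mol, for the 3-chlorophenyl member it is 22.9 kcal/mol: the two lie 1.5 kcal/mol apart, and the 3-chlorophenyl member has the lower barrier.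

Between electronic energy and the zero-point-corrected energy the two barriers move by -1.0 kcal/mol (the acetoxymethyl member) and -1.7 kcal/mol (the 3-chlorophenyl member); the gap between the two, counted as the 3-chlorophenyl member's barrier less the acetoxymethyl member's, changes from -0.8 kcal/mol to -1.5 kcal/mol, by 0.7 kcal/mol.

Among 115 counted pairs that 80 reactions of the class form, barriers move by 1.3 kcal/mol in the median, gaps by 0.3 kcal/mol, each taken without its sign; in eight of ten pairs the gap moves by 0.4 kcal/mol at most; of the 75 pairs whose gap is called in electronic energy, the order is kept in the zero-point-corrected energy by 72, turned round by none and too close to call for 3; this pair is one of those counted.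

Should a further pair of this class come up, take the gap in electronic energy as the estimate of the gap in the zero-point-corrected energy, usually to within 0.4 kcal/mol; the barriers themselves move at least twice as far: 1.3 kcal/mol in the median against 0.3 kcal/mol; none of these numbers says how accurate the harmonic treatment is.

The gap of this pair moves by 0.7 kcal/mol, which lies beyond the 0.4 kcal/mol of eight in ten; too close to call in electronic energy, the pair's order is called in the zero-point-corrected energy: the 3-chlorophenyl member has the lower barrier.

How often such an estimate holds was counted on some computed cases of the class; for further cases it may hold less often.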